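Consider `C[CH:6]=[O:4].C[NH:3][NH2:7]>>[H]/[N:7]=[N:3]\C.C[CH2:6][OH:4]`, treated at B3LYP-D3(BJ)/def2-SVP in the gas phase. What is the barrier, as electronic energy counted from the complex of the two partners? And what is the length of each forming or breaking bond at the transition state?

Which bonds change? The hydrazine `C[NH:3][NH2:7]` carries one hydrogen on N3 and two on N7, and the aldehyde `C[CH:6]=[O:4]` offers a carbonyl group. H3-C6 forms and H7-O4 forms, while N3-H3 breaks and N7-H7 breaks. N3-N7 rises to a double bond, and C6-O4 drops to a single bond.

What shape does the saddle point take? The reacting atoms N3, H3, C6, O4, H7 and N7 close a ring of six.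

Do the two hydrogen transfers share a single stage? At this level, the path runs in one stage, and this is a central transition state.

How do the two transfers stand against each other at the saddle point? At the transition state H7-O4 is less advanced than H3-C6, and at the transition state N7-H7 is less advanced than N3-H3.

What does this level of theory give for the climb? The calculation gives a barrier of 35.9 kcal/mol in electronic energy above the complex of the two partners.

To sum up, the barrier is 35.9 kcal/mol in electronic energy, counted from the complex, at B3LYP-D3(BJ)/def2-SVP in the gas phase. At the saddle point H3-C6 is 1.27 Å, H7-O4 is 1.31 Å, N3-H3 is 1.40 Å and N7-H7 is 1.17 Å. B3LYP-D3(BJ)/def2-SVP puts this step's barrier too low: on the same geometries ωB97M-V/def2-TZVP gives 46.0 kcal/mol.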